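I look at what hangs on the reacting atoms. The reactant is `[H]/N=[CH:8]\[C:5](O)(O)[CH:1]1C[N:9]1C`. C5 is a carbon with two hydroxyl groups. It is bonded to C8 on one side and to C1 on the other. C8 is the carbon of an imine group whose nitrogen bears a hydrogen. C1 is a member of a three-membered ring, and so is N9, which bears a methyl group. The third ring member is a methylene group.

Now the product, `[H]/N=[CH:8]\[N:9](C)C[CH:1]=[C:5](O)O`. Here C8 sits on N9. The three-membered ring is gone. C1 and C5 share a double bond, and both hydroxyl groups remain on C5.

I list the changes. C5-C8 breaks. N9-C1 breaks. N9-C8 forms. C5-C1 rises to a double bond. The four reacting atoms, N9, C8, C5 and C1, close a ring of four atoms at the transition state. In short, the imine carbon changes its partner from carbon to nitrogen.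

What would one expect from the drawing alone? The forecaster reasoned that a four-centre arrangement should be costly because the orbitals could not align well. It reasoned that the lone pair on N9 should find the polarised imine carbon easily, so that the new bond would begin as a nucleophilic addition. The forecaster thought that opening the small ring would help the step. It thought that the two hydroxyl groups could donate into C5 as the bond to C8 loosens. Against this the forecaster reasoned that the loss of the carbon-carbon bond and the awkward small ring of reacting atoms should count. The forecaster concluded that the barrier would be considerable but not prohibitive. For the geometry it expected the new bond to nitrogen to be fairly well developed. It expected the carbon-carbon bond to be stretched but not gone, and so the forming bond to be further along than that breaking one.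

Now the saddle point itself. The calculation gives 1.79 Å for C5-C8 and 1.86 Å for N9-C1 and 1.59 Å for N9-C8 at the transition state. On the breaking carbon-carbon bond: the forecast of 2.05 Å for C5-C8 came out 0.26 Å too long. On the forming bond: the forecast of 1.85 Å for N9-C8 came out 0.26 Å too long.

How far has each bond come? I need a yardstick: by bond order is meant the Wiberg bond order in the IAO basis, by charge the IAO charge, at B3LYP-D3(BJ)/def2-SVP on the data set's geometries. The calculation gives an N9-C8 bond order of 0.77 at the transition state and a C5-C8 bond order of 0.60. For the ring bond it gives an N9-C1 bond order of 0.47. As shares of change: N9-C8 has made 66% of its change in bond order, and C5-C8 has made 35% of its change in bond order. For the ring bond, N9-C1 has made 53% of its change in bond order. On the two bonds at C8: the blind forecast that N9-C8 would be further along than C5-C8 at the transition state holds: at the transition state, C5-C8 is less advanced than N9-C8. The coming double bond shows a C5-C1 bond order of 1.12 at the transition state. Where does the whole picture stand? On average the three forming and breaking bonds stand at 51% of their change in bond order, and the saddle point is central.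

Where does the charge sit on the carbon with the two hydroxyl groups? The calculation gives C5 with a charge of 0.30 e at the transition state, next to N9 with a charge of -0.16 e.

Now the energies. The convention comes before any of them: barriers are counted from the reactant as the data set optimised it on its own; unless something else is named they are given in electronic energy, in the gas phase, at B3LYP-D3/TZVP. The energies are the RGD1 data set's own, at B3LYP-D3/TZVP; the set assigned the saddle point to this reaction with a trained classifier and reports no path followed from it at a DFT level; bond orders and charges are ours, at B3LYP-D3(BJ)/def2-SVP on the data set's geometries. The data set lists this step in the opposite direction: the side told here as the reactant is the one that it lists as the product, and the barrier told here is counted from the data set's own energies of the saddle point and of that side.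

How high is the climb? The calculation gives a barrier in electronic energy at B3LYP-D3/TZVP in the gas phase (above the reactant as the data set optimised it on its own) that comes to 69.7 kcal/mol. On the height: the blind forecast of 36.0 kcal/mol for the barrier in electronic energy at B3LYP-D3/TZVP in the gas phase (above the reactant as the data set optimised it on its own) came out 33.7 kcal/mol too low.

How do the two sides compare? The calculation gives a -21.1 kcal/mol reaction energy in electronic energy at B3LYP-D3/TZVP in the gas phase (between the molecules of the two sides, each as the data set optimised it on its own). For the way back it gives a reverse barrier of 90.7 kcal/mol in electronic energy at B3LYP-D3/TZVP in the gas phase (above the product as the data set optimised it on its own).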